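`C[CH:2]=[CH2:5].O[C:6]1([OH:4])N[CH2:3]1`

Notes on one step. The ring of atoms in which the bonds change has six members at the saddle point, running H4, O4, C6, C3, C2, C5. The reaction as drawn: `C[CH:2]=[CH2:5].O[C:6]1([OH:4])N[CH2:3]1>>C[CH:2]([CH3:5])[CH2:3]N[C:6](O)=[O:4]`. In this step a carbon-carbon bond forms, a carbon-hydrogen bond forms, a carbon-carbon bond breaks, a hydrogen-oxygen bond breaks, a carbon-oxygen single bond becomes a double bond and a carbon-carbon double bond becomes a single bond; the steps of its class, steps that start from two molecules, taken from a public data set and computed anew, all share this pattern of bonds between the same elements. Membership goes by the changing bonds and by which of them share an atom, not by what else the molecules bear; the largest member has 10 non-hydrogen atoms. One molecule is propene, `[CH2:5]=[CH:2]C`: C2 carries the methyl group and is double-bonded to C5, the terminal methylene carbon. The other, `O[C:6]1([OH:4])[CH2:3]N1`, is a three-membered ring of C3, C6 and a nitrogen that bears one hydrogen. C3 is the ring's methylene carbon. C6 carries two hydroxy groups, and the oxygen of one of them is O4, with H4 on it. On the ring side, C3-C6 breaks, which opens the ring, and O4-H4 breaks as well. C6-O4 rises to a double bond. On the propene side, C2-C5 drops to a single bond. C5-H4 forms at the methylene end, and C2-C3 forms at the other alkene carbon, joining the two molecules. The product, `C[CH:2]([CH3:5])[CH2:3]N[C:6](=[O:4])O`, is an open-chain carbamic acid: C5 is now a methyl group, C2 bears two methyl groups, one hydrogen and C3, and C6 bears the nitrogen, the remaining hydroxy group and O4 as a carbonyl oxygen. The two barriers told here count from the separated molecules; in this class two molecules meet at the saddle point; all at B3LYP-D3(BJ)/def2-SVP in the gas phase, the geometries and harmonic frequencies too. Vibrations keep half a quantum each even at absolute zero: the zero-point energy; its change on the way to the saddle point goes into the barrier. -1.4 kcal/mol: that is the correction of this step, whose barrier is 31.0 kcal/mol in electronic energy and 29.6 kcal/mol with zero-point energy. Counted over 67 of the class's steps, the correction has a median of -2.2 kcal/mol; the middle four fifths reach from -3.3 kcal/mol to -1.3 kcal/mol; the step told here lies inside that range. Taking 2.2 kcal/mol off the electronic barrier of each of these steps gave the one with zero-point energy to within 1.1 kcal/mol in at least four cases in five: the margin to keep. Here: 28.8 kcal/mol with the median correction, 29.6 kcal/mol by the calculation: 0.8 kcal/mol apart, inside the margin. On the same geometries the more reliable ωB97M-V/def2-TZVP gives this step an electronic barrier of 41.7 kcal/mol.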